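`CC(=O)OC[C:4]1([N+:5](=[O:9])[O-:2])CCCC[CH2:7]1`

Notes to self, starting at the quaternary ring carbon. C4 carries the nitro group through N5 and also a methylene that bears the acetate ester. Its ring neighbour C7 is a ring methylene with two hydrogens, H7 being one of them. The ring of the reactant is a cyclohexane. The reaction as drawn: `CC(=O)OC[C:4]1([N+:5](=[O:9])[O-:2])CCCC[CH2:7]1>>CC(=O)OC[C:4]1=[CH:7]CCCC1.[N:5](=[O:9])[OH:2]`. The step drawn here, read from left to right, is a five-centre loss of nitrous acid from a nitroalkane.

In the nitro group, N5 has the formal positive charge, with a double bond to O9 and a single bond to O2, and O2 has the formal negative charge. H7-C7 breaks and H7-O2 forms, taking H7 from the ring carbon over to that charged oxygen. C4-N5 breaks, and N5 leaves the ring with O9 and O2. C7-C4 rises to a double bond. What is new: a cyclohexene, whose double bond has C4 bearing the ester-carrying methylene and C7 bearing one hydrogen, and nitrous acid, with the former H7 on O2.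

Gas phase, electronic energies, barriers from the reactant at its lowest located minimum; the geometries come from B3LYP-D3(BJ)/def2-SVP. At M06-2X/def2-TZVP this step's barrier is 49.9 kcal/mol, at ωB97M-V/def2-TZVP 48.2 kcal/mol: a move by -1.7 kcal/mol. Computed alike, 94 steps of its class show a median move of -1.5 kcal/mol; eight of ten moves range from -1.8 kcal/mol to -1.0 kcal/mol: this step lies inside that span. The class's median added to the barrier at M06-2X/def2-TZVP estimates the barrier at ωB97M-V/def2-TZVP for a next step computed alike, 0.5 kcal/mol being the allowance: it held in eight of ten or more of these steps. By themselves this step's two barriers differ by 1.7 kcal/mol; the sum with the median is 48.4 kcal/mol, 0.2 kcal/mol the distance left: within the allowance. The 94 steps counted include this step.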